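A: Look at the reactant, `NC[C:1](=O)[CH2:5][CH2:4][CH2:7]O`. C1 is the ketone carbon; on one side it carries the aminomethyl group, on the other the chain C5, C4, C7. C5 and C4 are plain methylene groups, and C7 is the methylene that bears the hydroxyl group.

B: And the products?

A: `NC[C:1](=O)[CH2:7]O` and `[CH2:5]=[CH2:4]`. In the product C7 is bonded to the ketone carbon, and the two middle methylenes are ethylene.

B: Then name the bonds.

A: C7-C1 forms. C7-C4 breaks, and C5-C1 breaks. C5-C4 rises to a double bond. The four reacting atoms C1, C5, C4 and C7 make a ring of four atoms at the saddle point.

B: What would one say from the drawing alone?

A: The forecaster pictured an alkyl group shifting across a saturated two-carbon unit in a four-membered arrangement. It reasoned that the orbital phases of the breaking and forming bonds would be poorly aligned, so the saddle point should be poorly stabilised and the barrier should be very high.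

B: Did the substituents count for anything in that reasoning?

A: The forecaster thought the carbonyl group could take up electron density as C5-C1 stretched, so that this cleavage should run ahead of the formation of C7-C1. It reasoned that the new bond could only be partly made while two old bonds were still largely intact. The stretched C5-C1 was expected to be the longer of the two distances, with C7-C1 a little shorter.

B: Now the geometry. How long are the three bonds at the saddle point?

A: The calculation gives 1.95 Å for C7-C1 and 2.34 Å for C7-C4 and 1.74 Å for C5-C1 at the transition state.

B: On C7-C1, then?

A: On that distance: the forecast of 2.15 Å for C7-C1 was 0.20 Å too long.

B: And the bond beside the carbonyl group?

A: On C5-C1: the forecast of 2.25 Å for C5-C1 was 0.51 Å too long.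

B: Lengths of forming and breaking bonds are awkward to set side by side. What do you use for how far each has changed?

A: Bond orders, and a word on them: the charges are IAO charges and the bond orders are of Wiberg's kind, in the IAO basis, at B3LYP-D3(BJ)/def2-SVP on the data set's geometries. By that count C7-C4 has made 78% of its change in bond order at the transition state, and C7-C1 has made 53% of its change in bond order.

B: And the third?

A: There C5-C1 has made 37% of its change in bond order. The bond on the hydroxyl-bearing carbon stands out: C7-C4 is further along than C7-C1 at the transition state, and at the transition state, C7-C4 is further along than C5-C1.

B: What of the pair the forecaster compared?

A: On C5-C1 and C7-C1: the blind forecast that C5-C1 would be further along than C7-C1 at the transition state has the numbers leaning against it: they put C7-C1 ahead, though not by enough on every measure for a firm call.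

B: Has the ethylene unit taken shape?

A: The calculation shows C5-C4 with a bond order of 1.25 at the transition state.

B: Where does the saddle point stand between the two sides?

A: On average over the ring: on average the three forming and breaking bonds stand at 56% of their change in bond order, and this is a central transition state.

B: Then the energies. State the convention.

A: For what comes next, barriers are counted from the reactant as the data set optimised it on its own; unless something else is named they are given in electronic energy, in the gas phase, at B3LYP-D3/TZVP.

A: The energies are the RGD1 data set's own, at B3LYP-D3/TZVP; the set assigned the saddle point to this reaction with a trained classifier and reports no path followed from it at a DFT level; bond orders and charges are ours, at B3LYP-D3(BJ)/def2-SVP on the data set's geometries.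

B: How high is the climb?

A: The calculation gives a barrier of 89.5 kcal/mol in electronic energy at B3LYP-D3/TZVP in the gas phase (above the reactant as the data set optimised it on its own).

B: Against the figure from the drawing?

A: On the barrier: the blind forecast of 74.0 kcal/mol for the barrier in electronic energy at B3LYP-D3/TZVP in the gas phase (above the reactant as the data set optimised it on its own) was 15.5 kcal/mol too low.

B: How do the two sides compare?

A: The calculation gives a reaction energy in electronic energy at B3LYP-D3/TZVP in the gas phase (between the molecules of the two sides, each as the data set optimised it on its own) that comes to 27.1 kcal/mol.

B: And the way back, ethylene into the hydroxyketone?

A: For that direction the calculation gives a 62.5 kcal/mol reverse barrier in electronic energy at B3LYP-D3/TZVP in the gas phase (above the separate products, each as the data set optimised it on its own).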